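Let us begin with what the forecaster had on its desk: the structures, the bonds that change, the level, the medium and what was asked. It saw no number of the calculation, and neither have you so far. Here is the step as drawn: `[BH3-:8][NH3+:4].C[C@H](c1cc(F)cc(F)c1)[CH:3]=[O:6]>>[BH2:8][NH2:4].C[C@H](c1cc(F)cc(F)c1)[CH2:3][OH:6]`. The step drawn here, read from left to right, is a transfer of two hydrogens from an amine borane to a carbonyl group. Partner A is `[BH3-:8][NH3+:4]`, which bears N4, H4, B8 and H8, and partner B is `C[C@@H]([CH:3]=[O:6])c1cc(F)cc(F)c1`, which bears C3 and O6.

What can you read off the drawing? B8 carries H8 and N4 carries H4, and those two heavy atoms are bonded to each other. C3 is the carbonyl carbon, doubly bonded to O6. Next to C3 stands a carbon bearing a methyl group and an aryl ring with two fluorines. On the product side, the former H8 sits on C3 and the former H4 sits on O6. Two bonds form, H4-O6 and H8-C3, and two break, H4-N4 and B8-H8. C3-O6 drops to a single bond.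

How did the forecaster reason from there? The forecaster reasoned that H8 would move to C3 as a hydride and that H4 would move to O6 as a proton. The forecaster thought that the polarity of the carbonyl double bond would pair hydridic H8 with C3 and protic H4 with O6. The forecaster reasoned that the two ring fluorines would make C3 somewhat more electrophilic. The forecaster expected the saturated carbon between ring and carbonyl to weaken that effect. The forecaster guessed a barrier a bit below that of an unactivated aliphatic aldehyde.

Then came the geometry. The forecaster expected the hydride transfer to lead and the proton transfer to lag. The forecaster reasoned that boron should give up H8 readily. B8-H8 should therefore be clearly stretched and still short of broken. The forecaster pictured H4-N4 as only slightly stretched and O6 as still distant from H4. The forecaster concluded from this geometry that the transition state would sit on the early side.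

Now open the calculation. What happens to the bond that holds H4? The calculation has H4-N4 measuring 1.03 Å at the reactant end of the path, and then H4-N4 measuring 1.13 Å at the transition state. The forecast of 1.08 Å for H4-N4 came out 0.05 Å too short, which counts as a hit.

Turn to the bond that holds H8 on boron. Here you find B8-H8 measuring 1.23 Å at the reactant end of the path, and then B8-H8 measuring 1.37 Å at the transition state. The forecast of 1.35 Å for B8-H8 came out 0.02 Å too short, which counts as a hit.

And the two incoming contacts? The optimised structure has H4-O6 measuring 1.40 Å and H8-C3 measuring 1.39 Å. Beside those stand H4-O6 measuring 0.97 Å at the product end of the path and H8-C3 measuring 1.11 Å.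

Lengths of different bonds are hard to compare, so you want a common scale. For that scale, note that by bond order is meant the Wiberg bond order in the IAO basis, by charge the IAO charge, at B3LYP-D3(BJ)/def2-SVP. The bond order of H4-O6 at the transition state, 0.27, is smaller than that of H8-C3, 0.42, and the bond order of H4-N4 at the transition state, 0.62, is larger than that of B8-H8, 0.51. Where does that leave each bond on its way to the products? H4-O6 has covered 28% of the way to its product bond order at the transition state, and H4-N4 has covered 28% of the way to its product bond order. On the other hydrogen, H8-C3 has covered 45% of the way to its product bond order, and B8-H8 has covered 47% of the way to its product bond order. The step as a whole carries a synchronicity of 0.84 at the transition state. And how far has the whole step come? The four forming and breaking bonds have made 37% of their change in bond order on average at the transition state. The blind forecast that the transition state would be early holds: this is an early transition state.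

What about the electrons? Partner A has given up 0.28 e of charge at the transition state, and partner B has taken up 0.28 e of charge at the transition state. Atom by atom, the computed path has B8 with a charge of -0.35 e at the reactant end of the path and B8 with a charge of -0.16 e at the transition state. On the carbonyl oxygen, you can set O6 with a charge of -0.38 e at the reactant end of the path beside O6 with a charge of -0.55 e at the transition state. And the frontier orbitals? The gap from the HOMO of partner A to the LUMO of partner B at B3LYP-D3(BJ)/def2-SVP, 6.3 eV, is smaller than the gap from the HOMO of partner B to the LUMO of partner A at B3LYP-D3(BJ)/def2-SVP, 7.1 eV.

Now we come to the energies. Unless something else is named, an energy here is an electronic energy at ωB97M-V/def2-TZVP on geometries from B3LYP-D3(BJ)/def2-SVP in the gas phase, and a barrier is counted from the separated molecules. What does it cost to bend each molecule into shape? The calculation asks for 18.2 kcal/mol of electronic energy to distort partner A into its transition-state shape at B3LYP-D3(BJ)/def2-SVP in the gas phase. The other molecule requires 15.4 kcal/mol of electronic energy to distort partner B into its transition-state shape at B3LYP-D3(BJ)/def2-SVP in the gas phase. Opposite this distortion stands an electronic interaction energy of -37.9 kcal/mol between the two distorted partners at the transition state at B3LYP-D3(BJ)/def2-SVP in the gas phase.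

Where do the two sides end up once both hydrogens have moved? The reaction closes with a -24.7 kcal/mol reaction energy in electronic energy between the separate, relaxed molecules of the two sides at ωB97M-V/def2-TZVP//B3LYP-D3(BJ)/def2-SVP in the gas phase. And how high is the climb? The calculation arrives at a 2.1 kcal/mol barrier in electronic energy above the separated molecules at ωB97M-V/def2-TZVP//B3LYP-D3(BJ)/def2-SVP in the gas phase. The blind forecast of 20.0 kcal/mol for the barrier in electronic energy above the separated molecules at ωB97M-V/def2-TZVP//B3LYP-D3(BJ)/def2-SVP in the gas phase came out 17.9 kcal/mol too high.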